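A: Take `C[CH:6]([NH:4][O:8][C:1](=O)O)[CH3:3]`. C6 carries two methyl groups, one of them C3, and also N4. N4 bears a hydrogen and is joined to O8, and O8 is joined to C1, which carries a carbonyl oxygen and a hydroxyl group.

B: And the change as drawn?

A: The reaction is `C[CH:6]([NH:4][O:8][C:1](=O)O)[CH3:3]>>C/[CH:6]=[NH+:4]/[O-:8].O=[C:1](O)[CH3:3]`. C3-C1 forms, while C6-C3 and C1-O8 break. C6-N4 rises to a double bond. The reacting atoms C3, C6, N4, O8 and C1 form a ring of five atoms at the transition state.

B: What would a forecast from these structures alone say?

A: The forecaster reasoned that C1-O8 would stretch first. The forecaster thought that the two oxygens on C1 would hold the positive character left by that stretch. The forecaster argued that C3 would have a reason to leave C6 only once C1 had become electrophilic. The forecaster concluded that the path would run in two stages. The forecaster inferred that the transition state would be late because the carbon-carbon changes would be the demanding part and would come after that stretch. The forecaster judged that this migration would be costly because charge would separate with nothing around to stabilise it.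

B: Then let us go along the path. On what terms?

A: Energies are given in electronic energy at B3LYP-D3(BJ)/def2-SVP in the gas phase, unless something else is named, and a barrier is counted from the minimum at the reactant end of the path, and the bond orders are of Wiberg's kind, in the IAO basis. With the eye on C3-C1, C6-C3 and C1-O8, 23% into the stretch of the path in which the bonds change, the electronic energy at B3LYP-D3(BJ)/def2-SVP in the gas phase stands at 68.8 kcal/mol above the minimum at the reactant end of the path; C3-C1 is 2.27 Å long (bond order 0.13), C6-C3 is 2.16 Å long (0.72), C1-O8 is 1.42 Å long (0.93).

B: Where does the transition state lie?

A: The transition state comes at 44% of the stretch of the path in which the bonds change. The blind forecast that the transition state would be late does not hold: judged by how far the bond changes have come, the transition state is central. The saddle point carries a barrier of 83.9 kcal/mol in electronic energy above the minimum at the reactant end of the path at B3LYP-D3(BJ)/def2-SVP in the gas phase. Beside it stands a barrier of 87.2 kcal/mol in electronic energy above the minimum at the reactant end of the path at ωB97M-V/def2-TZVP//B3LYP-D3(BJ)/def2-SVP in the gas phase. Concerning the height, the blind forecast of 48.0 kcal/mol for the barrier in electronic energy above the minimum at the reactant end of the path at B3LYP-D3(BJ)/def2-SVP in the gas phase lies 35.9 kcal/mol under the calculated value.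

B: Do the bonds change together or one after the other?

A: The blind forecast that C1-O8 would change before C6-C3 along the path does not hold: along the path C1-O8 lags behind C6-C3. C6-C3 reaches half of its change at 35% of the stretch of the path in which the bonds change, C3-C1 reaches half of its change at 45% of that stretch, and C1-O8 reaches half of its change at 59% of that stretch.

B: And the shape of the whole path?

A: The blind forecast that the path would run in two stages does not hold: the path has a single stage.

B: What remains at C1-O8 and C6-C3 further on?

A: For these two bonds and C3-C1, 99% into the stretch of the path in which the bonds change, the electronic energy at B3LYP-D3(BJ)/def2-SVP in the gas phase stands at 39.1 kcal/mol above the minimum at the reactant end of the path; C3-C1 is 1.52 Å long (bond order 0.97), C6-C3 is 2.74 Å long (0.01), C1-O8 is 2.09 Å long (0.12). At 99% of that stretch the path is not yet at its end: the energy there lies 26.9 kcal/mol above the minimum at the product end of the path. The calculation closes with a 12.2 kcal/mol reaction energy in electronic energy between the minima at the two ends of the path at B3LYP-D3(BJ)/def2-SVP in the gas phase.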